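Note to self, reading the groups around the reacting atoms straight off the drawing, labels on: `C[CH:7]=[C:6]=O.COC(=O)OC[CH:1]=[O:5]>>COC(=O)OC[C@@H:1]1[C@H:7](C)[C:6](=O)[O:5]1`. As drawn, from left to right, this step is a [2+2] cycloaddition of a ketene with a carbonyl compound to a beta-lactone. The left-hand molecule is methylketene. C7 is its terminal carbon and carries a methyl group and one hydrogen; C6 is the central carbon, double-bonded to C7 on one side and to an oxygen on the other. The right-hand molecule is an aldehyde. C1 is its carbonyl carbon, double-bonded to O5, and carries one hydrogen and a methylene group. That methylene is bonded to an oxygen of a methyl carbonate group. The product is one molecule with a four-membered ring, the beta-lactone. Two bonds form. C7-C1 forms between the methyl-bearing ketene carbon and the aldehyde carbon. C6-O5 forms between the central ketene carbon and the aldehyde oxygen. C7-C6 drops to a single bond, and C1-O5 drops to a single bond. In the product C6 is the carbonyl carbon of the lactone, and C1 and C7 are stereocentres, each drawn with a defined configuration. Reaction energies are differences between the separate, relaxed molecules of the two sides; electronic energies in the gas phase are used throughout; the geometries come from B3LYP-D3(BJ)/def2-SVP and stay the same at both levels. From B3LYP/def2-SVP to B3LYP-D3(BJ)/def2-SVP this step's reaction energy goes from -29.6 kcal/mol to -35.1 kcal/mol; the shift is -5.5 kcal/mol. Within the class, over 383 counted steps, shifts run from -7.2 kcal/mol to -4.3 kcal/mol in eight cases of ten, with a median of -5.6 kcal/mol; among those counted, this step lies inside that span. Given a further step of the class, take 5.6 kcal/mol off the value at B3LYP/def2-SVP, and the result estimates that step's reaction energy at B3LYP-D3(BJ)/def2-SVP, allowing 1.6 kcal/mol, that span's farthest reach from its median; what the margin covers is the shift's spread among the counted steps, not the error of either level. For this step the rule yields -29.6 kcal/mol less 5.6 kcal/mol, that is -35.2 kcal/mol; at B3LYP-D3(BJ)/def2-SVP the calculation gives -35.1 kcal/mol, a gap of 0.1 kcal/mol, inside the margin.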